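How high is the barrier of the step `CC[C:6]([CH:8]=[CH2:1])=[CH2:7].C=CC(=O)[CH:2]=[CH2:9]>>C=CC(=O)[C@@H:2]1[CH2:1][CH:8]=[C:6](CC)[CH2:7][CH2:9]1`, and what do the forming bonds and the transition state look like?

The forecaster pictured a diene with an ethyl group on one internal carbon meeting one vinyl arm of a divinyl ketone, with the diene as donor and the enone arm as acceptor. The step drawn here, read from left to right, is a Diels-Alder reaction. Partner A is `[CH2:1]=[CH:8][C:6](=[CH2:7])CC`, which bears C1, C6, C7 and C8, and partner B is `C=CC(=O)[CH:2]=[CH2:9]`, which bears C2 and C9.

The drawn structures fix the bookkeeping. C1, C7 and C9 are methylene ends, C6 carries the ethyl group and C2 carries the carbonyl group, whose second vinyl group stays untouched in the product. Two bonds form, C1-C2 and C7-C9. C8-C6 rises to a double bond. C1-C8, C6-C7 and C2-C9 each drop to a single bond. Read around the new ring of six carbons, the atoms run C2, C1, C8, C6, C7, C9.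

The forecaster reasoned that the carbonyl group would drain density from C2 and C9 and most strongly from C9. On the diene side the ethyl group on C6 should raise the density at C7 more than at C1. The forecaster concluded that the pairing of C7 with C9 would carry the main bonding interaction. The forecaster expected C7-C9 to be considerably further along than C1-C2 since C2 would be the carbon least favoured electronically and the one carrying the acyl substituent. The two forming bonds should therefore differ in length at the transition state. The second vinyl group on the ketone should slightly dilute the activation of the reacting arm. The alkyl diene should be somewhat more reactive than the bare parent. The forecaster judged the barrier from these two effects. Both forming bonds should remain long and the reactant frameworks should be only mildly distorted, so the transition state should lie early.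

The height of the climb is the first question for the calculation. Energies are given in electronic energy at ωB97M-V/def2-TZVP//B3LYP-D3(BJ)/def2-SVP in the gas phase and a barrier is counted from the separated molecules, unless something else is named. The calculation opens with an 8.1 kcal/mol barrier at B3LYP-D3(BJ)/def2-SVP in the gas phase, in electronic energy, above the separated molecules. Next comes a 15.2 kcal/mol barrier at ωB97M-V/def2-TZVP//B3LYP-D3(BJ)/def2-SVP in the gas phase, in electronic energy, above the separated molecules. The blind forecast of 16.0 kcal/mol for the barrier in electronic energy above the separated molecules at ωB97M-V/def2-TZVP//B3LYP-D3(BJ)/def2-SVP in the gas phase turned out 0.8 kcal/mol too high, which counts as a hit. For the overall change there is a reaction energy of -47.1 kcal/mol at ωB97M-V/def2-TZVP//B3LYP-D3(BJ)/def2-SVP in the gas phase, in electronic energy, between the separate, relaxed molecules of the two sides.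

Reaching the saddle-point shape has a price for each partner. The electronic distortion energy of partner A at B3LYP-D3(BJ)/def2-SVP in the gas phase, 16.6 kcal/mol, is larger than that of partner B, 9.2 kcal/mol. Alongside it stands an electronic interaction energy of -17.6 kcal/mol between the two distorted partners at the transition state at B3LYP-D3(BJ)/def2-SVP in the gas phase.

The frontier orbitals come next. The calculation places the HOMO of partner A at -6.4 eV at B3LYP-D3(BJ)/def2-SVP and the LUMO of partner B at -2.3 eV at B3LYP-D3(BJ)/def2-SVP. For the opposite pairing it places the HOMO of partner B at -7.0 eV at B3LYP-D3(BJ)/def2-SVP and the LUMO of partner A at -0.8 eV at B3LYP-D3(BJ)/def2-SVP. The gap from the HOMO of partner A to the LUMO of partner B at B3LYP-D3(BJ)/def2-SVP, 4.1 eV, is smaller than the gap from the HOMO of partner B to the LUMO of partner A at B3LYP-D3(BJ)/def2-SVP, 6.3 eV.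

The flow of charge and the state of the bonds need one definition. By bond order is meant the Wiberg bond order in the IAO basis, by charge the IAO charge, at B3LYP-D3(BJ)/def2-SVP. Partner A has given up 0.14 e of charge at the transition state, and partner B has taken up 0.14 e of charge at the transition state.

The geometry of the saddle point is the next question. The transition state treated here is exo, with the carbonyl group s-cis to the reacting double bond beside it, and its reacting atoms form a ring of six atoms. The oxygen of the non-reacting carbonyl group lies on the same side of its bond to C2 as the double bond C2-C9. The optimised structure has C1-C2 measuring 2.58 Å at the transition state. The forecast of 2.42 Å for C1-C2 turned out 0.16 Å too short. The other new bond appears as C7-C9 measuring 2.05 Å. The forecast of 2.15 Å for C7-C9 turned out 0.10 Å too long, which counts as a hit. The finished ring has C1-C2 measuring 1.56 Å at the product end of the path and C7-C9 measuring 1.54 Å.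

Bond orders tell how much of the change has happened at the saddle point. The forming pair shows C1-C2 with a bond order of 0.22 at the transition state and C7-C9 with a bond order of 0.47. Within partner A the structure has C8-C6 with a bond order of 1.31, C1-C8 with a bond order of 1.62 and C6-C7 with a bond order of 1.42. Partner B contributes C2-C9 with a bond order of 1.44. C1-C2 has made 23% of its change in bond order, and C7-C9 has made 46% of its change in bond order. The two forming bonds have made 34% of their change in bond order on average. The blind forecast that the transition state would be early holds: the saddle point is early.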